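What stays the same in both reactions is a four-membered ring with one nitrogen atom in it and one double bond, and that double bond ends at the nitrogen. We put the two reactions on the board, the 4-methylphenyl member as `Cc1ccc([C@@:9]2(C)[CH2:6][CH:7]=[N:4]2)cc1>>Cc1ccc(/[C:9](C)=[N:4]/[CH:7]=[CH2:6])cc1` and the acetoxy member as `CC(=O)O[C@:9]1(C)[CH2:6][CH:7]=[N:4]1>>CC(=O)O/[C:9](C)=[N:4]/[CH:7]=[CH2:6]`. Let us read the labels. C9 carries a methyl group in both. C6 and N4 are its neighbours in the ring, and C7 is bonded to both of them. In each reaction C6-C9 breaks and the ring opens to a chain. C6-C7 rises to a double bond, N4-C9 rises to a double bond, and C7-N4 drops to a single bond.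

One thing differs: the second group on C9. In one member, a carbon of the 4-methylphenyl ring is bonded to C9. In the other, the oxygen of the acetoxy group is. The change therefore sits directly on a reacting atom, the very atom at which C6-C9 breaks.

That leaves us with some open questions. How high is the barrier in each member? Does the group on C9 alter it, and in which direction? What happens to the breaking bond at each saddle point? Where does each ring opening end?

Energies need a convention. Unless something else is named, barriers are counted from the reactant at its lowest located minimum and given in electronic energy, in the gas phase, at ωB97M-V/def2-TZVP//B3LYP-D3(BJ)/def2-SVP.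

Now we set the two groups against each other on C9: going from the acetoxy member to the 4-methylphenyl member raises the barrier in electronic energy above the reactant at its lowest located minimum at ωB97M-V/def2-TZVP//B3LYP-D3(BJ)/def2-SVP in the gas phase by 1.6 kcal/mol, from 33.3 kcal/mol to 34.9 kcal/mol.

We turn to the saddle points themselves. Where on the path does each one stand? In the calculation, the transition state is central in both members.

The bond to ask about is the one that breaks at the carbon bearing the group. C6-C9 at the transition state of the acetoxy member, 2.13 Å, and that bond at the transition state of the 4-methylphenyl member, 2.16 Å, are about the same.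

Then we follow each path down to its open chain. The chain `C=C/N=C(\C)c1ccc(C)cc1` stands at a reaction energy of -5.7 kcal/mol in electronic energy between the reactant and the product, each at its lowest located minimum at ωB97M-V/def2-TZVP//B3LYP-D3(BJ)/def2-SVP in the gas phase for the 4-methylphenyl member. The chain `C=C/N=C(\C)OC(C)=O` stands at a reaction energy of -4.7 kcal/mol in electronic energy between the reactant and the product, each at its lowest located minimum at ωB97M-V/def2-TZVP//B3LYP-D3(BJ)/def2-SVP in the gas phase for the acetoxy member.

Last, a second pair of barriers goes on the board beside the first: the barrier in electronic energy above the reactant at its lowest located minimum at B3LYP-D3(BJ)/def2-SVP in the gas phase for the acetoxy member, 28.8 kcal/mol, is lower than that for the 4-methylphenyl member, 30.0 kcal/mol.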